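What changes in this step, bond by bond, and how far does its barrier depend on the calculation behind it?

Let us begin with the drawing, `COC(OC)[C:5]1=[C:9](C(F)(F)F)[O:6][C:10](=[O:7])[C:8]1=[O:2]>>COC(OC)[C:5]([C:9](C(F)(F)F)=[O:6])=[C:8]=[O:2].[C-:10]#[O+:7]`, and with what sits around the reacting atoms. C5 bears a dimethoxymethyl group, a carbon with two methoxy groups and one hydrogen, and C9 bears a trifluoromethyl group. As drawn, from left to right, this step is a loss of carbon monoxide from a furan-2,3-dione to an alpha-oxoketene.

The ring of the reactant has five members: C5, C9, O6, C10 and C8. C5 and C9 share the ring's carbon-carbon double bond, and O6 links C9 to C10. C10 carries O7 as a carbonyl oxygen, C8 carries O2 in the same way, and these two carbonyl carbons are bonded directly to each other.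

Two bonds break, O6-C10 and C10-C8. Both belong to C10, which keeps O7 alone and departs with it as carbon monoxide. C10-O7 rises to a triple bond, and the drawn molecule has a formal negative charge on C10 and a formal positive charge on O7.

The other product is an open chain. O6-C9 rises to a double bond, and C5-C9 drops to a single bond. C9 is now a ketone carbon. C8-C5 rises to a double bond, and C8, doubly bonded to both C5 and O2, is the carbonyl carbon of a ketene. The ketene's other carbon, C5, carries the ketone carbon C9.

The geometries come from B3LYP-D3(BJ)/def2-SVP; the barriers, electronic energies in the gas phase, count from the reactant at its lowest located minimum. -0.1 kcal/mol: by so much this step's barrier moves from B3LYP-D3(BJ)/def2-SVP, 25.6 kcal/mol, to ωB97M-V/def2-TZVP, 25.5 kcal/mol. Among the 334 steps of its class computed alike the median move is -0.5 kcal/mol; between -2.5 kcal/mol and +0.1 kcal/mol lie eight of ten: this step lies inside that span. The class's median move is small, -0.5 kcal/mol, so it is the allowance that counts; the barrier at ωB97M-V/def2-TZVP of a next step computed alike is estimated by its barrier at B3LYP-D3(BJ)/def2-SVP with the class's median added, give or take 2.0 kcal/mol: the sum lay that near in eight of ten or more of the steps counted. For this step the sum of 25.6 kcal/mol and the median is 25.1 kcal/mol; the barrier at ωB97M-V/def2-TZVP is 25.5 kcal/mol, 0.4 kcal/mol away, within the allowance; without the median the distance is 0.1 kcal/mol; here the barrier at B3LYP-D3(BJ)/def2-SVP taken as it is lies nearer than the sum. This step is one of the 334 steps counted.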